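`C1CC(S[C:2]([O:3][CH2:4][CH:7]=[CH2:8])=[S:5])C1`

The bond to be made is S5-C8 and the bond to be broken is O3-C4, in the reaction `C1CC(S[C:2]([O:3][CH2:4][CH:7]=[CH2:8])=[S:5])C1>>C1CC(S[C:2](=[O:3])[S:5][CH2:8][CH:7]=[CH2:4])C1`.

The step drawn here, read from left to right, is a [3,3] rearrangement of an O-allylic thiono compound to the S-allylic thiolo compound, drawn as one step.

The reactant is a dithiocarbonate in which the central carbon C2 carries three heteroatoms: the thione sulfur S5, the oxygen O3 and an unlabelled sulfur that bears a cyclobutyl group, a four-membered carbon ring attached through one of its ring carbons. O3 carries the allyl chain, whose methylene carbon C4 is joined to C7; C7 bears one hydrogen and is double-bonded to the terminal methylene carbon C8. The two ends of this chain, C4 and C8, each carry two hydrogens and no further substituent. The product, as drawn, is again a dithiocarbonate, now with a carbonyl group: C2-O3 rises to a double bond and S5-C2 drops to a single bond. In the allyl chain, C4-C7 rises to a double bond and C7-C8 drops to a single bond; C4 is now the terminal methylene carbon and C8 is the carbon on S5. At the saddle point the reacting atoms form a ring of six atoms in a chair shape.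

One level serves throughout, B3LYP-D3(BJ)/def2-SVP, and the energies are electronic; a barrier is counted from the reactant at its lowest located minimum; every structure stays as optimised in the gas phase; a solvent model changes the energy alone. From the gas phase to a conductor-like polarizable continuum model of toluene this step's barrier goes from 24.6 kcal/mol to 24.0 kcal/mol, and the shift is -0.6 kcal/mol. Looking at all 367 counted steps of this class, eight of ten shifts lie from -1.3 kcal/mol to -0.3 kcal/mol, around a median of -0.9 kcal/mol; this step, itself counted, lies within that span. Should a further step of the class come up, to get the barrier in the conductor-like model of toluene, take 0.9 kcal/mol off the one in the gas phase, plus or minus 0.6 kcal/mol, the farthest that the span runs from its median; that margin is on the change of medium alone; with 0.6 kcal/mol of margin on 0.9 kcal/mol, eight cases of ten share the sign of the shift, while its size runs from -1.3 kcal/mol to -0.3 kcal/mol. For the step at hand, 24.6 kcal/mol less 0.9 kcal/mol gives 23.7 kcal/mol; the barrier computed in the conductor-like model of toluene is 24.0 kcal/mol, so that 0.3 kcal/mol lies between the two, inside the margin; had nothing been taken off, 0.6 kcal/mol would lie between the two.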